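`COC(=O)[C:6](/[CH:5]=[N:9]/C(C)(C)C)=[N+:3]=[N-:4]`

Read as drawn, the methyl ester group sits on C6 and the tert-butyl group on N9 in `COC(=O)[C:6](/[CH:5]=[N:9]/C(C)(C)C)=[N+:3]=[N-:4]>>COC(=O)[c:6]1[cH:5][n:9](C(C)(C)C)[n:4][n:3]1`. The step drawn here, read from left to right, is a ring closure of an alpha-diazoimine to a 1,2,3-triazole.

The reactant is an open-chain molecule. C6 carries the ester group, the diazo unit and C5. The diazo unit runs from C6 through N3 to the terminal N4, with a formal positive charge on N3 and a formal negative charge on N4. C5 carries one hydrogen and stands in a double bond to N9, the imine nitrogen, whose other partner is the tert-butyl group. The atoms N4, N3, C6, C5 and N9 form an unbroken chain, with N4 and N9 at its two ends. The product is a neutral triazole, drawn with no formal charges, and its five-membered ring holds those same five atoms. N9-N4 is the new bond, and it closes the ring; no bond breaks. N9 has three partners on the product side: C5, N4 and the tert-butyl group. N9 is the ring nitrogen that bears a substituent, while N3 and N4 bear none. In a Kekulé drawing of the ring, N9-C5 and C6-N3 each drop to a single bond and C5-C6 rises to a double bond.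

Both levels are run on one set of geometries, from B3LYP-D3(BJ)/def2-SVP; reaction energies are differences between the reactant and the product, each at its lowest located minimum; the energies are electronic, in the gas phase. For this step the calculation gives a reaction energy of -21.1 kcal/mol at M06-2X/def2-TZVP and of -23.4 kcal/mol at ωB97M-V/def2-TZVP; that is a shift of -2.3 kcal/mol. Among the 92 steps counted for this class, the median shift is -2.4 kcal/mol and eight of ten fall between -2.9 kcal/mol and -1.8 kcal/mol; among those counted, this step lies inside that span. On a further step of the class, the class's rule gives its reaction energy at ωB97M-V/def2-TZVP as the one at M06-2X/def2-TZVP less 2.4 kcal/mol, usually to within 0.6 kcal/mol (how far the span above reaches from its median); the margin is on the shift between the two levels alone, not on how accurate either level is. On this step: -21.1 kcal/mol less 2.4 kcal/mol gives -23.5 kcal/mol; the calculation at ωB97M-V/def2-TZVP has -23.4 kcal/mol; 0.1 kcal/mol apart, inside the margin.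

How often such an estimate holds was counted on some computed cases of the class; for further cases it may hold less often.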